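In `CC(C)[N+:1](N)([O-:3])[CH3:7]>>CC(C)[N:1](N)[O:3][CH3:7]`, C7-O3 forms and C7-N1 breaks. A carbon-oxygen bond forms and a carbon-nitrogen bond breaks: this step and the other members of its class, steps that start from one molecule, taken from a public data set and computed anew, share this pattern of bonds. The class takes in which changing bonds share an atom and leaves out all else in a structure; in size the members go up to 10 non-hydrogen atoms.

Start with the left-hand structure. N1 is the hub of the reactant: it carries four groups, namely O3, the methyl carbon C7, an amino group and an isopropyl group, and it bears a formal plus charge. O3 is bonded to N1 and to nothing else, and it bears the matching formal minus charge, so the molecule as a whole is neutral. C7 is a plain methyl carbon with three hydrogens, and N1 is its one heavy neighbour. The amino group is joined to N1 through a nitrogen-nitrogen bond, and the isopropyl group through its middle carbon. In the product, C7-O3 is the new bond and C7-N1 is lost, which gives a methoxy group on N1: C7 bears O3 and its three hydrogens, O3 bears C7 and N1, and N1 bears O3, the amino nitrogen and the isopropyl carbon. Both formal charges are gone from the drawing.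

Electronic energies in the gas phase, barriers from the minimum at the reactant end of the path; both levels on geometries from B3LYP-D3(BJ)/def2-SVP. The barrier of this step: 59.0 kcal/mol at B3LYP/def2-SVP; 59.9 kcal/mol at B3LYP-D3(BJ)/def2-SVP; the move, +0.9 kcal/mol. Over 145 steps of the class, computed alike, that change has a median of +0.8 kcal/mol; its middle eight tenths run from +0.2 kcal/mol to +1.2 kcal/mol: this step lies inside that span. For a next step of this class computed alike, add the class's median to its barrier at B3LYP/def2-SVP and allow 0.6 kcal/mol either way for the barrier at B3LYP-D3(BJ)/def2-SVP: in the class itself that held for eight of ten or more of the steps. Taken as it is, this step's barrier at B3LYP/def2-SVP misses the one at B3LYP-D3(BJ)/def2-SVP by 0.9 kcal/mol; the sum with the median, 59.8 kcal/mol, is 0.1 kcal/mol off, within the allowance. The 145 steps counted include this step.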